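Start at the amino group of `O=[C:8]([c:10]1[c:9](-[c:6]2[n:7]c3cc(-c4cnc(nc4)N)ccc3[n:2]2C(C)([CH3:5])C)[cH:3]ccc1)[NH:4]c1ncccc1`, molecule A, and walk inward. Its pyrimidine ring leads you to the benzo ring of a benzimidazole, and from there you cross to C6, the carbon between N2 and N7. A tert-butyl group sits on N2, and H5 belongs to it. At C6 you reach the moving part: C6-C9 departs for a benzene ring. That ring holds H3 on C3 and an amide on C10, through carbonyl carbon C8, and the amide nitrogen carries H4 and a pyridine ring. Both energies and geometries were computed with a neural network potential, OrbMol v2. Now take `C1[CH:12]([c:16]2[c:11](-[c:17]3[n:13]c4cc(c(cc4[n:14]3C3CC3)F)F)[cH:15]ncn2)C1`, molecule B, from its fluorine end. The fluorinated benzo ring brings you through another benzimidazole to C17, where C11-C17 departs for a pyrimidine ring. A cyclopropyl ring sits on N14, and another sits on C16, with H12 on its attached carbon. The step, each time, is a biaryl-type turn through the plane. Both axes leave a benzimidazole at the carbon between its nitrogens. They part at the far ring, a benzene ring with an amide in molecule A and a pyrimidine with a cyclopropyl ring in molecule B. Which neighbours flank each axis? Around C6-C9 of molecule A, C10 bears an acyl carbon, C3 bears a hydrogen, N2 bears a branched alkyl carbon and N7 is bare. Around C11-C17 of molecule B, N14 bears a branched alkyl carbon, N13 is bare, C16 bears a branched alkyl carbon and C15 bears a hydrogen.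

Which atoms meet as the rings of molecule A go through? At the saddle point N2 of molecule A faces C3 and N7 faces C10. Where N2 of molecule A passes C3, the nearest approach is H5···H3 at 1.95 Å. Where N7 of molecule A passes C10, the nearest approach is N7···C8 at 2.46 Å. How far do the rings come into line? The angle between the two ring planes of molecule A goes from about 75° before the turn to 1° in the transition structure and to about 70° after the turn. And what becomes of the amide hydrogen? Before the turn the contact H4···N7 of molecule A is 2.3 Å, at the transition state 2.9 Å, after the turn 3.1 Å. What is the price of the passage? Gas-phase electronic energy is meant, counted from the first minimum. You pay a climb of 14.2 kcal/mol to the saddle point for molecule A. One starting conformer of each molecule was followed. Counted from the start, the final form of molecule A is 2.6 kcal/mol higher, leaving a barrier of 11.6 kcal/mol for the way back of molecule A. The potential stands in for ωB97M-V in def2-TZVPD.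

And molecule B, which atoms meet there? Going through the plane brings C16 of molecule B past N13 and C15 past N14. Where C16 of molecule B passes N13, H12···N13 closes to 2.13 Å at the saddle point. The angle between the two ring planes of molecule B reads 13° in the transition state, against about 55° before the turn and about 50° after the turn. Here you pay an 8.7 kcal/mol barrier for molecule B. One transition state was computed for each molecule, and more may exist. End minus start of molecule B comes to 0.6 kcal/mol, and the two count as level. Which molecule gets across for the smaller price? Molecule B passes over a barrier 5.5 kcal/mol lower than that of molecule A. Now lay the drawings side by side: an aminopyrimidine and a pyridyl amide on molecule A, fluorines and cyclopropyl rings on molecule B. These molecules differ in more than the groups next to the axis.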